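Which bonds have to be made and broken in `C[Si](C)(C)[C:6]1=[C:5](Cl)[CH2:4][C:8](=[O:3])[CH2:9]1>>C[Si](C)(C)[C:6]([C:5](Cl)=[CH2:4])=[CH2:9].[C-:8]#[O+:3]`? Two bonds break, C4-C8 and C9-C8, and both of them end at the carbonyl carbon C8. No bond forms between atoms that are unbonded in the reactant.

The step drawn here, read from left to right, is a cheletropic loss of carbon monoxide from a cyclic ketone to a diene.

What is the reactant? It is a five-membered carbon ring, running from C4 through C5, C6, C9 and C8 and back to C4. C8 carries the carbonyl oxygen O3 and is bonded to the methylene carbons C4 and C9. The ring double bond is C5-C6, and neither of its carbons is bonded to C8.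

What sits at the reacting atoms? C5 bears a chlorine atom, and C6 bears a trimethylsilyl group, attached through silicon. C4 and C9 each bear two hydrogens. C4 is the neighbour of the chlorine-bearing C5, and C9 is the neighbour of the silyl-bearing C6, so C4-C8 and C9-C8 are two different bonds as drawn.

What becomes of the four carbons that lose C8? They make up the open-chain diene `[CH2:4]=[C:5](Cl)[C:6](=[CH2:9])[Si](C)(C)C`. C4-C5 rises to a double bond, C6-C9 rises to a double bond, and C5-C6 drops to a single bond. C4 and C9 are now methylene ends, while C5 keeps its chlorine atom and C6 its trimethylsilyl group.

What becomes of C8 and O3? C8-O3 rises to a triple bond, and the pair is drawn with a negative charge on C8 and a positive charge on O3: carbon monoxide, `[C-]#[O+]`.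

Counted from the reactant at its lowest located minimum; in this class one molecule passes through the saddle point; all at B3LYP-D3(BJ)/def2-SVP in the gas phase, the geometries and harmonic frequencies too. Vibrations keep half a quantum each even at absolute zero: the zero-point energy; its change on the way to the saddle point goes into the barrier. 54.3 kcal/mol in electronic energy, 52.0 kcal/mol with zero-point energy: a correction of -2.3 kcal/mol. 383 reactions of the class are counted: their median correction is -2.5 kcal/mol, and four of five run from -2.8 kcal/mol to -2.3 kcal/mol. A margin of 0.3 kcal/mol around the electronic barrier less 2.5 kcal/mol took in at least four in five of these reactions: keep it for a further reaction. 54.3 kcal/mol less 2.5 kcal/mol leaves 51.8 kcal/mol; computed: 52.0 kcal/mol; the gap, 0.2 kcal/mol, lies inside the margin.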